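The forecaster thought of the carbonyl carbon at once. I write the step down as drawn: `CCOC(=O)[C:8]1=[C:1](C(=O)OC)[CH2:5][C:4](=[O:3])[CH2:9]1>>CCOC(=O)[C:8]([C:1](C(=O)OC)=[CH2:5])=[CH2:9].[C-:4]#[O+:3]`. As drawn, from left to right, this step is a cheletropic loss of carbon monoxide from a cyclic ketone to a diene.

I read the drawing. I count five ring atoms: C1, C5, C4, C9 and C8. C1 and C8 share the ring double bond. C1 carries a methyl ester group. C8 carries an ethyl ester group. C4 carries O3, and its two ring neighbours are the methylene carbons C5 and C9. Two bonds break: C5-C4 and C9-C4. C4 leaves with O3 as carbon monoxide. C5-C1 rises to a double bond, and C8-C9 rises to a double bond too. C1-C8 drops to a single bond. I commit to that reading.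

Next comes the reasoning from the structures alone. The forecaster reasoned that both bonds to C4 would break in one motion. It argued that the cost of breaking two carbon-carbon bonds at once should set the height of the barrier. The forecaster thought that the growing diene conjugation should pay part of that cost back. It expected the triple bond in the departing fragment to help as well. The forecaster judged that the ester groups on C1 and C8 should pull the barrier down a little, since they would conjugate with the new diene. It reasoned that they would stand off the breaking bonds, so their effect should stay small. The forecaster guessed one figure for the barrier from these costs.

The geometry came next in that reasoning. The forecaster assumed that the two ester groups would act almost alike. It expected a saddle point close to symmetric, with C5-C4 and C9-C4 stretched to the same length. The forecaster pictured the diene and the carbon monoxide still in the making at that point, and it concluded that the transition state should be central.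

Now the calculation. The path has a single stage. How much does the whole step cost? Barriers are counted from the minimum at the reactant end of the path; unless something else is named they are given in enthalpy, in the gas phase, at M06-2X/def2-TZVP//B3LYP-D3(BJ)/def2-SVP. The calculation puts the step at a reaction energy of 19.9 kcal/mol in enthalpy between the minima at the two ends of the path at M06-2X/def2-TZVP//B3LYP-D3(BJ)/def2-SVP in the gas phase.

I take the continuum models one at a time. Going from the gas phase to a conductor-like polarizable continuum model of acetonitrile at B3LYP-D3(BJ)/def2-SVP, in electronic energy, raises the barrier, counted from the reactant at its lowest located minimum, by 1.3 kcal/mol. Going from the gas phase to the SMD (solvation model based on density) continuum model of acetonitrile at B3LYP-D3(BJ)/def2-SVP, in electronic energy, raises the barrier, counted from the reactant at its lowest located minimum, by 3.6 kcal/mol. I go on to the second pair. Going from the gas phase to a conductor-like polarizable continuum model of toluene at B3LYP-D3(BJ)/def2-SVP, in electronic energy, moves the barrier, counted from the reactant at its lowest located minimum, by 0.8 kcal/mol, which counts as about the same. Going from the gas phase to the SMD (solvation model based on density) continuum model of toluene at B3LYP-D3(BJ)/def2-SVP, in electronic energy, raises the barrier, counted from the reactant at its lowest located minimum, by 3.2 kcal/mol.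

Now the height of the barrier itself. With the saddle point and the minima on both sides kept as optimised at B3LYP-D3(BJ)/def2-SVP, the barrier in enthalpy above the minimum at the reactant end of the path in the gas phase comes to 52.0 kcal/mol at B3LYP-D3(BJ)/def2-SVP, 51.1 kcal/mol at M06-2X/6-311+G(d,p), 59.4 kcal/mol at PBE0-D3(BJ)/def2-SVP, 55.5 kcal/mol at PBE0-D3(BJ)/def2-TZVP and 51.1 kcal/mol at M06-2X/def2-TZVP. The blind forecast of 44.0 kcal/mol for the barrier in enthalpy above the minimum at the reactant end of the path at M06-2X/def2-TZVP//B3LYP-D3(BJ)/def2-SVP in the gas phase was 7.1 kcal/mol too low.

I turn to the bonds that must go. I begin with the intact ring, which has a C5-C4 distance of 1.53 Å at the reactant end of the path and a C9-C4 distance of 1.54 Å. At the top of the climb I look at one bond at a time. The optimised structure has a C5-C4 distance of 2.09 Å at the transition state. The forecast of 2.15 Å for C5-C4 was 0.06 Å too long, which counts as a hit. The other breaking bond comes out with a C9-C4 distance of 2.19 Å. The forecast of 2.15 Å for C9-C4 was 0.04 Å too short, which counts as a hit. C9-C4 at the transition state, 2.19 Å, is longer than C5-C4, 2.09 Å.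

Lengths alone leave me short of a measure, and I want the electrons too. Charges are IAO charges and bond orders are Wiberg bond orders in the IAO basis, at B3LYP-D3(BJ)/def2-SVP. The departing carbon shows a charge of 0.39 e on C4 at the reactant end of the path and a charge of 0.22 e on C4 at the transition state. One methylene carbon shows a charge of -0.30 e on C5 at the reactant end of the path and a charge of -0.24 e on C5 at the transition state. The other shows a charge of -0.30 e on C9 at the reactant end of the path and a charge of -0.27 e on C9 at the transition state.

Bond orders now. The saddle point has C5-C4 with a bond order of 0.42 and C9-C4 with a bond order of 0.36. The bond order of C5-C4 at the transition state, 0.42, is larger than that of C9-C4, 0.36. Around the ring the calculation has C5-C1 with a bond order of 1.38 at the transition state, C8-C9 with a bond order of 1.45 and C1-C8 with a bond order of 1.32. The departing carbon-oxygen bond appears as C4-O3 with a bond order of 2.29.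

I put the two breaking bonds on a common scale. C5-C4 has made 56% of its change in bond order. C9-C4 has made 63% of its change in bond order. The two breaking bonds have made 60% of their change in bond order on average.

Where on the path does the saddle point sit? The blind forecast that the transition state would be central holds: the saddle point is central.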